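Both reactions start from the same molecule, `CC/[CH:1]=[N+:2](/C)[O-:4]`, with an ethyl group on C1, a methyl group on N2 and a formal negative charge on O4, which is bonded to the positively charged N2. One partner is the alkyne `C1CC1[C:6]#[CH:9]`, the other is `CCO[C:6]#[CH:9]`. In each alkyne, C9 carries a hydrogen and C6 carries the group that varies: a cyclopropyl ring in one, an ethoxy group in the other, attached through its oxygen.

The reaction as drawn for the cyclopropyl member is `CC/[CH:1]=[N+:2](/C)[O-:4].C1CC1[C:6]#[CH:9]>>CC[C@H:1]1[N:2](C)[O:4][C:6](C2CC2)=[CH:9]1`. Two new bonds close a ring of five atoms: C1-C9 forms and O4-C6 forms. C1-N2 drops to a single bond, and C9-C6 is drawn triple in the alkyne and double in the ring. The group that varies therefore stands directly on a reacting atom, C6, one end of a bond that forms. Three questions are open. What does the exchange of this group do to the barrier? Does it touch only the bond at C6, or C1-C9 at the other end of the alkyne as well? And where does charge sit on the reacting atoms?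

The barrier comes first. For all the energies here, unless the sentence names something else, read every energy as electronic energy at ωB97M-V/def2-TZVP on geometries from B3LYP-D3(BJ)/def2-SVP in the gas phase and every barrier as measured from the separated molecules. In the calculation, going from the cyclopropyl member to the ethoxy member lowers the barrier in electronic energy above the separated molecules at ωB97M-V/def2-TZVP//B3LYP-D3(BJ)/def2-SVP in the gas phase by 2.2 kcal/mol, from 14.1 kcal/mol to 11.9 kcal/mol.

Next, the two transition states. For what follows, by bond order is meant the Wiberg bond order in the IAO basis, by charge the IAO charge, at B3LYP-D3(BJ)/def2-SVP. How long is O4-C6, the bond at the atom that bears the group? In the optimised structures, O4-C6 at the transition state of the cyclopropyl member, 2.21 Å, is shorter than that bond at the transition state of the ethoxy member, 2.31 Å.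

And C1-C9, with C1 at its end? The two members are about the same in the C1-C9 distance and the charge on C1, all at the transition state. As for the position along the path, the transition state is early in both members.

Where does each path end? Between the two ring products and their starting molecules, the reaction energy in electronic energy between the separate, relaxed molecules of the two sides at ωB97M-V/def2-TZVP//B3LYP-D3(BJ)/def2-SVP in the gas phase for the cyclopropyl member, -50.6 kcal/mol, is higher than that for the ethoxy member, -60.8 kcal/mol.

What remains is the charge on the atoms of the two new bonds. On O4, the computed result is that the charge on O4 at the transition state of the cyclopropyl member, -0.46 e, is more positive than that at the transition state of the ethoxy member, -0.50 e. At C6, the atom that carries the group, the charge on C6 at the transition state of the ethoxy member, 0.18 e, is more positive than that at the transition state of the cyclopropyl member, 0.02 e. At C9, the atom that carries the hydrogen, the charge on C9 at the transition state of the cyclopropyl member, -0.29 e, is more positive than that at the transition state of the ethoxy member, -0.37 e.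

Does the charge on C9 go along with the barrier here?

In this pair the lower barrier in electronic energy above the separated molecules at ωB97M-V/def2-TZVP//B3LYP-D3(BJ)/def2-SVP in the gas phase goes with the more negative charge on C9 at the transition state.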